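Notes for later me. Start at the reactant end of the path, with every bond still as drawn on the left: `O=C1CC/[N+:8](=[CH:9]\C2CC2)[N-:3]1.N#CC[N:1]=[CH2:5]>>N#CC[N:1]1[C@H:9](C2CC2)[N:8]2CCC(=O)[N:3]2[CH2:5]1`.

As drawn, from left to right, this step is a 1,3-dipolar cycloaddition of an azomethine imine to an imine.

Take the dipole: `O=C1CC/[N+:8](=[CH:9]\C2CC2)[N-:3]1`. Its ring is five-membered: a carbonyl carbon, two methylene carbons and two nitrogens. N8 carries the formal positive charge and N3 the formal negative charge, and these two atoms are bonded to each other. N3 is also bonded to the carbonyl carbon. N8 is doubly bonded to C9, which stands outside the ring and bears a cyclopropyl group and one hydrogen. N8 is the middle atom of the dipole, with C9 and N3 as its two ends.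

The other partner, `[CH2:5]=[N:1]CC#N`, is an imine: C5 is a methylene end, doubly bonded to N1, and N1 bears the cyanomethyl group.

Reading across the reaction, two bonds form: C9-N1 and N3-C5. C9-N8 drops to a single bond, and N1-C5 drops to a single bond. C9, N8, N3, C5 and N1 end up in a new ring. The product, `N#CCN1CN2C(=O)CCN2[C@H]1C1CC1`, has two five-membered rings sharing a nitrogen-nitrogen bond. The cyclopropyl group, the cyano group and the carbonyl group look the same on both sides of the drawing.

Conventions for the numbers: unless the sentence names something else, read every energy as electronic energy at B3LYP-D3(BJ)/def2-SVP in the gas phase and every barrier as measured from the complex of the two partners. Also, bond orders are Wiberg bond orders in the IAO basis.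

The atoms to watch are C9 and N1, and N3 and C5. Once 2% of the stretch of the path in which the bonds change lies behind, the electronic energy at B3LYP-D3(BJ)/def2-SVP in the gas phase has come to 6.8 kcal/mol above the complex of the two partners; C9-N1 measures 2.83 Å (bond order 0.03), N3-C5 measures 2.63 Å (0.07).

Where does the transition state lie? The transition state comes at 58% of the stretch of the path in which the bonds change. Its shape is exo.

What do C9-N1 and N3-C5 measure at that point? Once 58% of the stretch of the path in which the bonds change lies behind, the electronic energy at B3LYP-D3(BJ)/def2-SVP in the gas phase has come to 17.5 kcal/mol above the complex of the two partners; C9-N1 measures 2.12 Å (bond order 0.37), N3-C5 measures 1.95 Å (0.48).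

How high is the climb? In the calculation, the saddle point stands at a 17.5 kcal/mol barrier at B3LYP-D3(BJ)/def2-SVP in the gas phase, in electronic energy, above the complex of the two partners. The same saddle point carries an 18.3 kcal/mol barrier at ωB97M-V/def2-TZVP//B3LYP-D3(BJ)/def2-SVP in the gas phase, in electronic energy, above the complex of the two partners.

Does the transition state count as early or late? At the transition state the two forming bonds stand, on average, at 43% of their change in bond order; under 40% counts as early and over 60% as late, so it is central; the per cent of the stretch measures something else, the place on the way. Along the path the bonds change in one stage.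

On the far side of the saddle point, the pairs to read are again C9-N1 and N3-C5. Once 75% of the stretch of the path in which the bonds change lies behind, the electronic energy at B3LYP-D3(BJ)/def2-SVP in the gas phase has come to 10.6 kcal/mol above the complex of the two partners; C9-N1 measures 1.91 Å (bond order 0.65), N3-C5 measures 1.66 Å (0.78).

The path goes on beyond the point at 75% of that stretch: the energy there is still 28.5 kcal/mol above the minimum at the product end of the path.

The calculation gives a -17.9 kcal/mol reaction energy at B3LYP-D3(BJ)/def2-SVP in the gas phase, in electronic energy, between the minima at the two ends of the path.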